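`CC(=O)N(C)[C:2]1=[CH:8][CH2:7][O:1][S@:4](=O)[CH2:5]1`

Two six-membered rings stand side by side, each with O1 bonded to S4. In `CC(=O)N(C)[C:2]1=[CH:8][CH2:7][O:1][S@:4](=O)[CH2:5]1` the acetyl(methyl)amino group stands on C2, one carbon of the ring double bond; in `O=[S@@:4]1[CH2:5][CH:2]=[CH:8][CH2:7][O:1]1` C2 carries hydrogen. Nothing else differs between them.

What does the ring do? The step, drawn for the substituted ring, is `CC(=O)N(C)[C:2]1=[CH:8][CH2:7][O:1][S@:4](=O)[CH2:5]1>>CC(=O)N(C)[C:2]([CH:8]=[CH2:7])=[CH2:5].O=[S:4]=[O:1]`. C5-S4 breaks and C7-O1 breaks, and sulfur dioxide leaves the four carbons behind. C5-C2, C8-C7 and O1-S4 each rise to a double bond, and C2-C8 drops to a single bond. No bond to C2 forms or breaks as drawn; the group stands on an atom next to C5, which loses its bond to S4.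

Which member should have the lower barrier? From the structures one would expect the nitrogen lone pair on C2 to push electron density into the carbon framework as the carbon-sulfur bond loosens. The forecaster reasoned that this push would lower the barrier of the acetyl(methyl)amino member. The forecaster argued that donation from the central atom of the developing allyl system would be weak, and that the acetyl carbonyl would damp it further. The forecaster expected the acetyl(methyl)amino member to have the lower barrier, and it expected these two damping effects to keep the gap in bounds.

Unless something else is named, an energy here is an electronic energy at ωB97M-V/def2-TZVP on geometries from B3LYP-D3(BJ)/def2-SVP in the gas phase, and a barrier is counted from the reactant at its lowest located minimum. Each member's transition state is the exo one; the endo paths are not compared here. On the two barriers themselves, the blind forecast that the acetyl(methyl)amino member would have the lower barrier holds: the barrier in electronic energy above the reactant at its lowest located minimum at ωB97M-V/def2-TZVP//B3LYP-D3(BJ)/def2-SVP in the gas phase for the acetyl(methyl)amino member, 23.5 kcal/mol, is lower than that for the hydrogen member, 27.0 kcal/mol. The blind forecast of 2.0 kcal/mol for the gap by which the acetyl(methyl)amino member would lie below the other, both barriers taken in electronic energy above the reactant at its lowest located minimum at ωB97M-V/def2-TZVP//B3LYP-D3(BJ)/def2-SVP in the gas phase, came out 1.5 kcal/mol too small, which counts as a hit. In the calculation, the barrier in electronic energy above the reactant at its lowest located minimum at ωB97M-V/def2-TZVP//B3LYP-D3(BJ)/def2-SVP in the gas phase of the acetyl(methyl)amino member lies 3.5 kcal/mol below that of the hydrogen member.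

What do the two transition states look like? Bond orders are Wiberg bond orders in the IAO basis, at B3LYP-D3(BJ)/def2-SVP. The group stands on C2, with C5 as its neighbour, and the bond to ask about now is C5-S4. C5-S4 at the transition state of the hydrogen member, 2.35 Å, is longer than that bond at the transition state of the acetyl(methyl)amino member, 2.22 Å, and the share of its change in bond order that C5-S4 has made at the transition state of the acetyl(methyl)amino member, 45%, is smaller than that at the transition state of the hydrogen member, 57%.

The other breaking bond is C7-O1. C7-O1 at the transition state of the hydrogen member, 1.95 Å, is shorter than that bond at the transition state of the acetyl(methyl)amino member, 2.03 Å, and the share of its change in bond order that C7-O1 has made at the transition state of the hydrogen member, 57%, and that at the transition state of the acetyl(methyl)amino member, 62%, are about the same.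

How do the two bonds stand within each member? At the transition state of the hydrogen member, C7-O1 and C5-S4 are about equally far along, and C7-O1 is further along than C5-S4 at the transition state of the acetyl(methyl)amino member. The transition state is central in both members.

Where does the step end, once sulfur dioxide has left? The reaction energy in electronic energy between the separate, relaxed molecules of the two sides at ωB97M-V/def2-TZVP//B3LYP-D3(BJ)/def2-SVP in the gas phase for the hydrogen member, 8.8 kcal/mol, is higher than that for the acetyl(methyl)amino member, 5.6 kcal/mol. For a second view of the barriers, the barrier in electronic energy above the reactant at its lowest located minimum at B3LYP-D3(BJ)/def2-SVP in the gas phase for the acetyl(methyl)amino member, 19.0 kcal/mol, is lower than that for the hydrogen member, 21.2 kcal/mol.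

And the C5-S4 distance at the transition state: does it go along with the barrier here?

In this pair the lower barrier in electronic energy above the reactant at its lowest located minimum at ωB97M-V/def2-TZVP//B3LYP-D3(BJ)/def2-SVP in the gas phase goes with the shorter C5-S4 distance at the transition state.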